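In `C[N+:6](=[CH2:9])[N-:1]C(=O)C(F)(F)F`, N1 bears a trifluoroacetyl group and N6 bears a methyl group and the methylene carbon C9; in `FC(F)(F)C[C:7]#[CH:3]`, the internal alkyne carbon C7 bears a trifluoroethyl group and the terminal carbon C3 bears a hydrogen. The product `C[N:6]1[CH2:9][C:7](CC(F)(F)F)=[CH:3][N:1]1C(=O)C(F)(F)F` holds a five-membered ring. Reading the two sides against each other, C9-C7 and N1-C3 are new bonds, C9-N6 drops to a single bond, and the triple bond C7-C3 becomes a double bond. The step drawn here, read from left to right, is a 1,3-dipolar cycloaddition of an azomethine imine to an alkyne.

From the structures one would expect the trifluoroacetyl group to stabilise the dipole. The forecaster reasoned that an alkyne would be a somewhat less reactive partner than an alkene because of the distortion needed. The forecaster judged the trifluoroethyl group to be only a mild activator. The pair would also offer no strong electronic matching. The barrier should reflect all of these points. The forecaster reasoned that the triple bond and the pi system of the dipole would give way to two new sigma bonds and a ring double bond. That exchange should release more energy than an alkene addition would.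

To put numbers on the climb, unless something else is named, barriers are counted from the separated molecules and given in electronic energy, in the gas phase, at ωB97M-V/def2-TZVP//B3LYP-D3(BJ)/def2-SVP. The calculation gives a barrier of 12.5 kcal/mol above the separated molecules, in electronic energy at ωB97M-V/def2-TZVP//B3LYP-D3(BJ)/def2-SVP in the gas phase. On the height of this climb, the blind forecast of 20.0 kcal/mol for the barrier in electronic energy above the separated molecules at ωB97M-V/def2-TZVP//B3LYP-D3(BJ)/def2-SVP in the gas phase turned out 7.5 kcal/mol too high.

Next on the ladder stands a barrier of 13.6 kcal/mol above the separated molecules, in electronic energy with zero-point energy at ωB97M-V/def2-TZVP//B3LYP-D3(BJ)/def2-SVP in the gas phase. Then comes a barrier of 13.3 kcal/mol above the separated molecules, in enthalpy at ωB97M-V/def2-TZVP//B3LYP-D3(BJ)/def2-SVP in the gas phase. The free energy of activation is the difference in Gibbs free energy between the transition state and the reactants, taken at a given temperature and standard state. The harmonic treatment leads to a barrier of 26.8 kcal/mol above the separated molecules, in free energy (harmonic, 1 atm) at ωB97M-V/def2-TZVP//B3LYP-D3(BJ)/def2-SVP in the gas phase. Going from electronic energy to free energy (harmonic, 1 atm) at B3LYP-D3(BJ)/def2-SVP in the gas phase raises the barrier, counted from the separated molecules, by 14.3 kcal/mol. A different handling of the low modes brings a barrier of 27.8 kcal/mol above the separated molecules, in free energy (low modes after Grimme, 1 atm) at ωB97M-V/def2-TZVP//B3LYP-D3(BJ)/def2-SVP in the gas phase. A change of standard state turns this into a barrier of 25.9 kcal/mol above the separated molecules, in free energy (low modes after Grimme, 1 M) at ωB97M-V/def2-TZVP//B3LYP-D3(BJ)/def2-SVP in the gas phase. The harmonic counterpart is a barrier of 24.9 kcal/mol above the separated molecules, in free energy (harmonic, 1 M) at ωB97M-V/def2-TZVP//B3LYP-D3(BJ)/def2-SVP in the gas phase.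

The step ends with a -56.0 kcal/mol reaction energy between the minima at the two ends of the path, in electronic energy at ωB97M-V/def2-TZVP//B3LYP-D3(BJ)/def2-SVP in the gas phase. The geometry method gives a -55.7 kcal/mol reaction energy between the minima at the two ends of the path, in electronic energy at B3LYP-D3(BJ)/def2-SVP in the gas phase. The relaxed species show a -59.6 kcal/mol reaction energy between the separate, relaxed molecules of the two sides, in electronic energy at ωB97M-V/def2-TZVP//B3LYP-D3(BJ)/def2-SVP in the gas phase. As for where the step leads, the blind forecast of -45.0 kcal/mol for the reaction energy in electronic energy between the separate, relaxed molecules of the two sides at ωB97M-V/def2-TZVP//B3LYP-D3(BJ)/def2-SVP in the gas phase turned out 14.6 kcal/mol too high.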